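Let us take this case the way the forecaster had to take it. What could the forecaster see? The two drawn structures, the list of bonds that change, and the question. What was hidden? Every number of the calculation.

Look at the reactant yourself: `C[C:5]1=[CH:6][CH:9](O)[NH:2][NH:8]1`. It is a ring of five atoms, with a methyl group on C5, a hydroxyl group on C9, and two neighbouring nitrogens that each carry a hydrogen. The product, `[H]/[N:2]=[NH+:8]\[C:5](C)=[CH:6]/[CH-:9]O`, is an open chain with a formal positive charge on N8 and a formal negative charge on C9. Which bond has to go? C9-N2 breaks, and no atom moves from one place to another. In the drawing N2-N8 rises to a double bond.

Now the forecast. The forecaster reasoned that the electron pair of the breaking bond would stay on C9. It reasoned, mistakenly, that the lone pair on N2 would push toward N8 at the other end; in the step as drawn, it is the lone pair on N8 that pushes toward N2. The forecaster expected the opening of a neutral ring to a chain with separated charges to cost much energy, since no solvent would be there to steady the charges. The forecaster thought that the hydroxyl group would give the carbanion only weak help. Conjugation along the open chain was expected to pay back only once the bond was almost gone and the chain had flattened. The forecaster concluded that the transition state should look like the open chain, that C9-N2 would be stretched beyond a partial bond there, and that the barrier would be high.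

What does the calculation give? Start with geometry. The ring begins with a C9-N2 distance of 1.47 Å at the reactant end of the path, and the saddle point shows a C9-N2 distance of 2.35 Å at the transition state. A word on conventions: bond orders are Wiberg bond orders in the IAO basis and charges are IAO charges, at B3LYP-D3(BJ)/def2-SVP. The calculation gives a bond order of 0.39 for C9-N2 at the transition state, and C9-N2 has made 68% of its change in bond order. Where do the electrons sit? The calculation puts -0.33 e on N2 at the reactant end of the path and -0.49 e on N2 at the transition state. N2 thus gains negative charge on the way to the saddle point, against the forecaster's picture of electrons moving away from that atom. As for the course of the path, the path has a single stage.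

Now you need energies, and a second convention comes with them: what follows is electronic energy at ωB97M-V/def2-TZVP on geometries from B3LYP-D3(BJ)/def2-SVP in the gas phase wherever nothing else is named, with each barrier counted from the minimum at the reactant end of the path. How high is the climb? The calculation gives a barrier of 45.5 kcal/mol in electronic energy above the minimum at the reactant end of the path at ωB97M-V/def2-TZVP//B3LYP-D3(BJ)/def2-SVP in the gas phase. For the whole step it gives a reaction energy of 33.8 kcal/mol in electronic energy between the minima at the two ends of the path at ωB97M-V/def2-TZVP//B3LYP-D3(BJ)/def2-SVP in the gas phase.

Then the guesses, one at a time. On the position of the saddle point: the blind forecast that the transition state would be late holds: the transition state is late. On the breaking bond: the blind forecast of 2.25 Å for C9-N2 at the transition state came out 0.10 Å too short, which counts as a hit. On the climb: the blind forecast of 45.0 kcal/mol for the barrier in electronic energy above the minimum at the reactant end of the path at ωB97M-V/def2-TZVP//B3LYP-D3(BJ)/def2-SVP in the gas phase came out 0.5 kcal/mol too low, which counts as a hit.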